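The two reactants are `C=N[CH:3]=[CH2:7]` and `C[C:8](=[NH:1])[CH3:2]`. In the first, C3 and C7 are joined by a double bond; C7 is a terminal methylene end, and C3 carries one hydrogen and the nitrogen of a second, carbon-nitrogen double bond. In the second, C8 is doubly bonded to N1, which bears one hydrogen, and C8 carries two methyl groups; one of them holds C2 and the hydrogen H2. The product `C=N[CH:3]([NH:1][C:8](C)=[CH2:2])[CH3:7]` shows what must happen. N1-C3 forms and H2-C7 forms, while C2-H2 breaks. C3-C7 drops to a single bond, C8-N1 drops to a single bond, and C2-C8 rises to a double bond. C7 ends as a methyl group, and N1 keeps its hydrogen between C3 and C8. The atoms N1, C3, C7, H2, C2 and C8 take part, and at the saddle point the reacting atoms form a ring of six atoms. The saddle point and the minima on both sides of it were optimised at B3LYP-D3(BJ)/def2-SVP in the gas phase; each other level is a single point on those structures. How high is the barrier of this hydrogen shift with bond formation, and by how much does the number move when the level is changed? A convention comes before any energy: unless something else is named, an energy here is an electronic energy at B3LYP-D3(BJ)/def2-SVP in the gas phase, and a barrier is counted from the separated molecules. The calculation gives a barrier of 32.1 kcal/mol in electronic energy above the separated molecules at B3LYP-D3(BJ)/def2-SVP in the gas phase. On the same set of structures the calculation gives a barrier of 39.3 kcal/mol in electronic energy above the separated molecules at B3LYP/def2-SVP//B3LYP-D3(BJ)/def2-SVP in the gas phase. Next comes a barrier of 40.1 kcal/mol in electronic energy above the separated molecules at M06-2X/def2-TZVP//B3LYP-D3(BJ)/def2-SVP in the gas phase. The remaining single point yields a barrier of 41.2 kcal/mol in electronic energy above the separated molecules at ωB97M-V/def2-TZVP//B3LYP-D3(BJ)/def2-SVP in the gas phase. The shifts against the level of the geometry come in the same order. According to the calculation, in electronic energy in the gas phase, the change from B3LYP-D3(BJ)/def2-SVP to B3LYP/def2-SVP//B3LYP-D3(BJ)/def2-SVP raises the barrier, counted from the separated molecules, by 7.2 kcal/mol. Likewise, in electronic energy in the gas phase, the change from B3LYP-D3(BJ)/def2-SVP to M06-2X/def2-TZVP//B3LYP-D3(BJ)/def2-SVP raises the barrier, counted from the separated molecules, by 8.1 kcal/mol. Finally, in electronic energy in the gas phase, the change from B3LYP-D3(BJ)/def2-SVP to ωB97M-V/def2-TZVP//B3LYP-D3(BJ)/def2-SVP raises the barrier, counted from the separated molecules, by 9.2 kcal/mol.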